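`C[C@H:6]1[C:4](=O)[O:9][CH2:3][CH:2]=[C:5]1Cl`

The bonds that have to go are C6-C4 and C3-O9, and no two atoms that start apart end up bonded. The ring of `C[C@H:6]1[C:4](=O)[O:9][CH2:3][CH:2]=[C:5]1Cl` has six atoms. Both of those bonds lie in that ring, and cutting them releases C4 with its two oxygens, O9 among them. O9-C4 rises to a double bond. The other four ring atoms stay joined as a chain: C6-C5 rises to a double bond, C2-C3 rises to a double bond, and C5-C2 drops to a single bond. That chain leaves as `[CH2:3]=[CH:2]/[C:5](Cl)=[CH:6]/C`, with the chlorine still on C5 and the methyl group still on C6, and the remaining fragment leaves as `O=C=O`. C6, a stereocentre as drawn, ends as a doubly bonded carbon.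

The step drawn here, read from left to right, is a retro-hetero-Diels-Alder loss of carbon dioxide from a 3,6-dihydro-2-pyranone to a diene.

Two questions remain open for this one saddle point. How high does it stand above the reactant? And how far does that figure move when the structures stay as they are and only the method that evaluates their energies is exchanged?

For the height, a convention is needed: unless something else is named, an energy here is an electronic energy at ωB97M-V/def2-TZVP on geometries from B3LYP-D3(BJ)/def2-SVP in the gas phase, and a barrier is counted from the reactant at its lowest located minimum. On that footing, the ring opening of `C[C@H]1C(=O)OCC=C1Cl` carries a barrier of 43.3 kcal/mol in electronic energy above the reactant at its lowest located minimum at ωB97M-V/def2-TZVP//B3LYP-D3(BJ)/def2-SVP in the gas phase.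

Now the second question, with all the structures held in place. With the saddle point and the minima on both sides kept as optimised at B3LYP-D3(BJ)/def2-SVP, the barrier in electronic energy above the reactant at its lowest located minimum in the gas phase comes to 37.4 kcal/mol at B3LYP-D3(BJ)/def2-SVP, 46.2 kcal/mol at M06-2X/6-31G(d), 41.8 kcal/mol at ωB97X-D/6-311+G(d,p), 45.0 kcal/mol at ωB97X-D/def2-SVP and 43.3 kcal/mol at ωB97M-V/def2-TZVP.

Each of the other levels can also be read against the one that supplied the geometries. For this saddle point, going from B3LYP-D3(BJ)/def2-SVP to M06-2X/6-31G(d)//B3LYP-D3(BJ)/def2-SVP, in electronic energy in the gas phase, raises the barrier, counted from the reactant at its lowest located minimum, by 8.8 kcal/mol. For the same structures, going from B3LYP-D3(BJ)/def2-SVP to ωB97X-D/6-311+G(d,p)//B3LYP-D3(BJ)/def2-SVP, in electronic energy in the gas phase, raises the barrier, counted from the reactant at its lowest located minimum, by 4.4 kcal/mol. Finally, for `C[C@H]1C(=O)OCC=C1Cl` and its saddle point, going from B3LYP-D3(BJ)/def2-SVP to ωB97X-D/def2-SVP//B3LYP-D3(BJ)/def2-SVP, in electronic energy in the gas phase, raises the barrier, counted from the reactant at its lowest located minimum, by 7.7 kcal/mol.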